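`O=[S:3]1(=O)[CH2:2][CH:6]=[CH:8][C:5](C2CCC2)=[CH:1][CH2:7]1`

From the drawing: S3 carries two oxo oxygens and is bonded to two methylene carbons, C2 and C7. C2 has C6 as its ring neighbour, C7 has C1, and C5, the next ring atom along from C1, bears a cyclobutyl group. The whole step, labelled: `O=[S:3]1(=O)[CH2:2][CH:6]=[CH:8][C:5](C2CCC2)=[CH:1][CH2:7]1>>O=[S:3]=O.C1CC(/[C:5](=[CH:8]/[CH:6]=[CH2:2])[CH:1]=[CH2:7])C1`. The step drawn here, read from left to right, is a cheletropic loss of sulfur dioxide from a 2,7-dihydrothiepine 1,1-dioxide to a hexa-1,3,5-triene whose middle double bond is cis along the chain.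

On the left stands one molecule, `O=[S:3]1(=O)[CH2:2][CH:6]=[CH:8][C:5](C2CCC2)=[CH:1][CH2:7]1`, a seven-membered ring closed through sulfur, with its double bonds at C6-C8 and C5-C1. On the right stand two molecules: `O=[S:3]=O`, which is S3 with its two oxygens, and `[CH2:2]=[CH:6]/[CH:8]=[C:5](\[CH:1]=[CH2:7])C1CCC1`, an open chain of six carbons running C2, C6, C8, C5, C1, C7. C2-S3 breaks. C7-S3 breaks. No pair of atoms unbonded on the left is bonded on the right. C2-C6 rises to a double bond, C8-C5 rises to a double bond, and C1-C7 rises to a double bond. C6-C8 drops to a single bond, and C5-C1 drops to a single bond. C2 and C7 are now the two methylene ends of the chain. The middle double bond, C8-C5, carries the cyclobutyl group at C5 and one hydrogen at C8.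

The comparison is of electronic energies in the gas phase; a reaction energy is the difference between the separate, relaxed molecules of the two sides; only the level of the energy changes: the geometries are those of B3LYP-D3(BJ)/def2-SVP. At B3LYP-D3(BJ)/def2-SVP this step's reaction energy is 13.1 kcal/mol; at B3LYP-D3(BJ)/def2-TZVP it is 16.9 kcal/mol: the reaction energy shifts by +3.8 kcal/mol. Within the class, over 137 counted steps, the median shift is +3.2 kcal/mol, with eight of ten between +1.7 kcal/mol and +3.9 kcal/mol; among those counted, this step lies inside that span. For a further step in this class, the reaction energy at B3LYP-D3(BJ)/def2-TZVP is estimated as the one at B3LYP-D3(BJ)/def2-SVP plus 3.2 kcal/mol, allowing 1.5 kcal/mol, as far as that span reaches from the median; it is the shift's spread that the margin measures: how near either level comes to the true value is another matter. Worked on this step, 13.1 kcal/mol plus 3.2 kcal/mol makes 16.3 kcal/mol; at B3LYP-D3(BJ)/def2-TZVP the calculation gives 16.9 kcal/mol; 0.6 kcal/mol apart, inside the margin.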